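The question: for `C[C:4]#[N+:8][CH2-:7].C[C:3]#[C:9]c1cccc(C(F)(F)F)c1>>C[C:4]1=[N:8][CH2:7][C:9](c2cccc(C(F)(F)F)c2)=[C:3]1C`, how high is the barrier and what does the transition state look like?

The forecaster pictured the first molecule as a linear dipole whose terminal carbon C7 would carry most of the high-lying filled orbital, probably mistakenly, as a simple nitrile ylide is usually bent at C4, with that orbital largest there. On that picture, it reasoned that C4 would be the electrophilic end, though C4 is probably the nucleophilic one.

As drawn, from left to right, this step is a 1,3-dipolar cycloaddition of a nitrile ylide to an alkyne.

Partner A is `[CH2-:7][N+:8]#[C:4]C`, which bears C4, C7 and N8, and partner B is `C[C:3]#[C:9]c1cccc(C(F)(F)F)c1`, which bears C3 and C9.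

The drawing shows a methyl group on C4 and another on C3. C9 bears an aryl ring with a trifluoromethyl group in the meta position. N8 stands between C4 and C7 in partner A, and C3 and C9 are the two alkyne carbons of partner B. Two bonds form, C4-C3 and C7-C9. The product `CC1=NCC(c2cccc(C(F)(F)F)c2)=C1C` holds a five-membered ring with one nitrogen.

The forecaster reasoned that the trifluoromethyl group would lower the empty orbital of the alkyne somewhat. It expected a small gap between the filled orbital of partner A and the empty orbital of partner B. The forecaster judged that so reactive a dipole should meet a low barrier. The forecaster argued from its picture of the dipole that donation from C7 into the alkyne would dominate the interaction, so C7-C9 should be the more advanced bond. It reasoned that the aryl group on C9 would help the developing bond there, probably wrongly, as such a group usually favours bonding at the far carbon, C3. The forecaster thought that the methyl group on C3 would hold the C4-C3 contact back, so C4-C3 should be noticeably the longer of the two. The forecaster concluded that a low barrier and a strongly exothermic ring closure should place the transition state early on the path.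

In the calculation, the path has a single stage. The frontier orbitals include the HOMO of partner A at -5.3 eV at B3LYP-D3(BJ)/def2-SVP and the LUMO of partner B at -1.3 eV at B3LYP-D3(BJ)/def2-SVP. The gap from the HOMO of partner B to the LUMO of partner A at B3LYP-D3(BJ)/def2-SVP, 6.5 eV, is larger than the gap from the HOMO of partner A to the LUMO of partner B at B3LYP-D3(BJ)/def2-SVP, 4.0 eV.

How long are the forming bonds at the saddle point? The optimised structure has C7-C9 measuring 2.61 Å at the transition state. The forecast of 2.25 Å for C7-C9 is 0.36 Å shorter than the calculated value. The other forming bond appears as C4-C3 measuring 2.34 Å. The forecast of 2.50 Å for C4-C3 is 0.16 Å longer than the calculated value. Then come C7-C9 measuring 1.51 Å at the product end of the path and C4-C3 measuring 1.48 Å.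

How far have the bonds come? Bond orders are Wiberg bond orders in the IAO basis and charges are IAO charges, at B3LYP-D3(BJ)/def2-SVP. The forming bonds carry a bond order of 0.24 for C4-C3 at the transition state and a bond order of 0.16 for C7-C9. The bond order of C4-C3 at the transition state, 0.24, is larger than that of C7-C9, 0.16. Two bonds already present carry a bond order of 2.51 for C3-C9 at the transition state and a bond order of 1.49 for C7-N8. C4-C3 has made 22% of its change in bond order, and C7-C9 has made 16% of its change in bond order. The forecast that C7-C9 would be the more advanced bond, and C4-C3 the longer, does not hold. The two forming bonds have made 19% of their change in bond order on average, with a synchronicity of 0.83 at the transition state. The blind forecast that the transition state would be early holds: this is an early transition state.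

Where does the charge go? Between the partners, partner A has given up 0.17 e of charge at the transition state, and partner B has taken up 0.17 e of charge at the transition state. On the alkyne side, C3 shows -0.01 e on C3 at the reactant end of the path beside -0.04 e on C3 at the transition state. C9 shows -0.08 e on C9 at the reactant end of the path beside -0.11 e on C9 at the transition state.

What remains is the energy. Barriers are counted from the complex of the two partners; unless something else is named they are given in electronic energy, in the gas phase, at ωB97M-V/def2-TZVP//B3LYP-D3(BJ)/def2-SVP. Across the step, the calculation gives a reaction energy in electronic energy between the minima at the two ends of the path at ωB97M-V/def2-TZVP//B3LYP-D3(BJ)/def2-SVP in the gas phase that comes to -91.2 kcal/mol. The climb to the saddle point is a barrier in electronic energy above the complex of the two partners at ωB97M-V/def2-TZVP//B3LYP-D3(BJ)/def2-SVP in the gas phase that comes to 12.7 kcal/mol. The blind forecast of 7.0 kcal/mol for the barrier in electronic energy above the complex of the two partners at ωB97M-V/def2-TZVP//B3LYP-D3(BJ)/def2-SVP in the gas phase lies 5.7 kcal/mol under the calculated value.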